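`C[C@@:7]1(C=O)[CH2:5][C:3](=O)[O:8]1`

A methyl group and a formyl group sit on C7 of the four-membered ring in the reactant, and C7 is also bonded to the methylene carbon C5 and the ring oxygen O8. The fourth ring atom, C3, joins C5 to O8 and carries the carbonyl oxygen of the lactone. The step as drawn is `C[C@@:7]1(C=O)[CH2:5][C:3](=O)[O:8]1>>C[C:7](C=O)=[CH2:5].O=[C:3]=[O:8]`. As drawn, from left to right, this step is a loss of carbon dioxide from a beta-lactone ([2+2] cycloreversion to an alkene). With its four different substituents, C7 is a stereocentre in the reactant. The bonds C5-C3 and C7-O8 break, and these two share no atom. C5-C7 rises to a double bond, with C5 as the methylene end of the aldehyde product. O8-C3 rises to a double bond, and C3 ends with two double bonds to oxygen in carbon dioxide. All barriers rest on electronic energies from B3LYP-D3(BJ)/def2-SVP; no structure was relaxed in a solvent model: each such model acts on the gas-phase geometries as they are; every barrier is taken from the reactant at its lowest located minimum. For this step the calculation gives a barrier of 35.5 kcal/mol in the gas phase and of 34.4 kcal/mol in a conductor-like polarizable continuum model of toluene; the shift with the change of medium is -1.1 kcal/mol. Among the steps counted for the class, 172 in all, the shifts centre on a median of -2.1 kcal/mol, with eight of ten inside -3.5 kcal/mol to -0.3 kcal/mol; this step belongs to those counted and lies within that span. As for a further step of this class, take 2.1 kcal/mol off its barrier in the gas phase to estimate the one in the conductor-like model of toluene; that estimate has a margin of 1.8 kcal/mol, the span's greatest distance from the median; the margin takes up the spread of the shift: how near a continuum model comes to a real solvent is another matter; the margin of this class is larger than half of its median shift (1.8 kcal/mol against 2.1 kcal/mol): in eight of ten counted steps the barrier shifts the same way, by -3.5 kcal/mol at one end and -0.3 kcal/mol at the other. With this step's own numbers the rule reads 35.5 kcal/mol less 2.1 kcal/mol, or 33.4 kcal/mol; the calculation in the conductor-like model of toluene gives 34.4 kcal/mol; the gap, 1.0 kcal/mol, lies inside the margin; the barrier in the gas phase, left as it is, lies 1.1 kcal/mol from the value computed in the conductor-like model of toluene.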